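Bonds to make in `[N-:7]=[N+:1]=[O:5].CC(C)OC(=O)[CH:8]=[CH2:6]>>CC(C)OC(=O)[C@H:8]1[O:5][N:1]=[N:7][CH2:6]1`: O5-C8 and N7-C6; bonds to break outright: none.

As drawn, from left to right, this step is a 1,3-dipolar cycloaddition of nitrous oxide to an alkene.

Left side first: `[N-:7]=[N+:1]=[O:5]` is an open chain of three atoms, N7, N1 and O5, drawn with two double bonds, a formal negative charge on N7 and a formal positive charge on N1. Neither end of the chain carries a substituent. The other molecule, `[CH2:6]=[CH:8]C(=O)OC(C)C`, is isopropyl acrylate, and its double bond is C8-C6. The ester group sits on C8, and C6 is the methylene end.

Right side: one molecule, `CC(C)OC(=O)[C@H:8]1[O:5][N:1]=[N:7][CH2:6]1`, with a five-membered ring of one oxygen, two nitrogens and two carbons. The new carbon-oxygen bond lands on the carbon with the ester group, the new carbon-nitrogen bond on the methylene end. O5-N1 drops to a single bond. C8-C6 drops to a single bond. The formal charges on N7 and N1 are gone: every atom of the product is drawn neutral. C8 is a stereocentre on the right, drawn as one configuration, and the left side holds none.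

Throughout this class two molecules become one; geometries, harmonic frequencies and energies are all computed at B3LYP-D3(BJ)/def2-SVP in the gas phase; both reaction energies are differences between the separate, relaxed molecules of the two sides, product side less reactant side; 298.15 K, every species an ideal gas at 1 atm.

A correction of +13.5 kcal/mol leads from this step's reaction energy of -4.3 kcal/mol in electronic energy to 9.2 kcal/mol in free energy.

Two molecules end as one, so free motion has turned into vibration: the entropy term alone comes to +11.5 kcal/mol; zero-point energy and thermal enthalpy make up the other +2.0 kcal/mol of the correction.

Leaving the class aside and counting all 22,021 computed steps in which two molecules become one, none larger than 28 non-hydrogen atoms, the median of the corrections is +18.1 kcal/mol and four in five fall between +16.1 kcal/mol and +19.7 kcal/mol; for a step whose class is not counted, that gives: electronic reaction energy plus 18.1 kcal/mol, margin 2.0 kcal/mol. That count is mostly of cycloadditions, though, and a whole class of any kind can lie outside its margin, often at about 15 kcal/mol.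

In this one class 152 steps are counted: median correction +14.3 kcal/mol, four fifths of them between +13.6 kcal/mol and +15.3 kcal/mol; this step's own correction lies under that range.

Knowing the class sharpens the estimate: add 14.3 kcal/mol to the electronic reaction energy of a further step to reach the one in free energy, margin 1.0 kcal/mol, that range's farthest reach from its median; the two margins come from how far the corrections scatter; the error of the level itself is in neither.

For this step the coarser estimate is 13.8 kcal/mol, the computed value 9.2 kcal/mol: 4.6 kcal/mol away, outside the coarser rule's margin of 2.0 kcal/mol.

By the class's rule the estimate is -4.3 kcal/mol plus 14.3 kcal/mol, or 10.0 kcal/mol: a gap of 0.8 kcal/mol to the computed 9.2 kcal/mol, inside that rule's margin of 1.0 kcal/mol; on this step the class's rule is the closer of the two; a step beyond the end of the class's range that lies nearer the median can still lie inside the class's margin, which is that range's longer side.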